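In `C/[N+:7]([O-:2])=[CH:8]/c1ccccc1F` a methyl group and O2 sit on N7, while C8 carries one hydrogen and a phenyl ring with a fluorine at its ortho position. In `c1coc([C:4]#[CH:9])n1` an oxazole ring sits on C4, and C9 at the other end of the triple bond carries one hydrogen.

What do these two molecules do to each other? The step as drawn is `C/[N+:7]([O-:2])=[CH:8]/c1ccccc1F.c1coc([C:4]#[CH:9])n1>>C[N:7]1[O:2][CH:9]=[C:4](c2ncco2)[C@@H:8]1c1ccccc1F`. C8-C4 and O2-C9 are the new bonds. They close N7, O2, C9, C4 and C8 into a ring of five atoms. In the same step C8-N7 drops to a single bond and C4-C9 drops to a double bond. As drawn, from left to right, this step is a 1,3-dipolar cycloaddition of a nitrone to an alkyne.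

What might the structures promise for the height of the barrier? The forecaster reasoned that the oxazole ring should polarise the alkyne and lower the barrier a little. It thought that bending the linear alkyne should cost energy. A twist of the fluorophenyl ring and the lost conjugation of the nitrone should add to that cost. The forecaster concluded that these costs should outweigh the help from the oxazole ring.

And the energy of the whole step? The forecaster argued that new sigma bonds in place of pi bonds should release energy. The lost conjugation of the nitrone should offset some of it.

How high is the barrier in the calculation? Unless something else is named, barriers are counted from the separated molecules and given in electronic energy, in the gas phase, at ωB97M-V/def2-TZVP//B3LYP-D3(BJ)/def2-SVP. The calculation gives an 11.5 kcal/mol barrier at ωB97M-V/def2-TZVP//B3LYP-D3(BJ)/def2-SVP in the gas phase, in electronic energy, above the separated molecules. The blind forecast of 15.0 kcal/mol for the barrier in electronic energy above the separated molecules at ωB97M-V/def2-TZVP//B3LYP-D3(BJ)/def2-SVP in the gas phase turned out 3.5 kcal/mol too high.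

From where else can that climb be counted? The two partners can also form a complex, a minimum at the reactant end of the path and a starting point of its own. Counted from there, the step faces a 19.5 kcal/mol barrier at ωB97M-V/def2-TZVP//B3LYP-D3(BJ)/def2-SVP in the gas phase, in electronic energy, above the complex of the two partners. The two zeros can also be compared at the level that produced the geometries. Counted from the complex of the two partners the barrier in electronic energy at B3LYP-D3(BJ)/def2-SVP in the gas phase is 10.4 kcal/mol higher than counted from the separated molecules. Keep basis-set superposition in mind: with a double-zeta basis, partners that sit close use each other's basis functions, so the complex and the saddle point both come out a few kcal/mol too low relative to the separated molecules.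

What does the level of theory do to the number? The geometries now stay fixed and only the energy method changes. Level after level on the same structures (the saddle point and the minima on both sides, from B3LYP-D3(BJ)/def2-SVP), the barrier in electronic energy above the separated molecules in the gas phase reads 7.5 kcal/mol at B3LYP-D3(BJ)/def2-SVP, 13.1 kcal/mol at B3LYP-D3(BJ)/def2-TZVP, 8.9 kcal/mol at M06-2X/6-31G(d), 11.1 kcal/mol at PBE0-D3(BJ)/def2-TZVP and 11.5 kcal/mol at ωB97M-V/def2-TZVP. Each of the other levels can be set against the one that produced the geometries. With B3LYP-D3(BJ)/def2-SVP as the reference, B3LYP-D3(BJ)/def2-TZVP//B3LYP-D3(BJ)/def2-SVP gives a barrier, counted from the separated molecules, that is 5.6 kcal/mol higher, in electronic energy in the gas phase. In the same way, with B3LYP-D3(BJ)/def2-SVP as the reference, M06-2X/6-31G(d)//B3LYP-D3(BJ)/def2-SVP gives a barrier, counted from the separated molecules, that is 1.4 kcal/mol higher, in electronic energy in the gas phase. Likewise, with B3LYP-D3(BJ)/def2-SVP as the reference, PBE0-D3(BJ)/def2-TZVP//B3LYP-D3(BJ)/def2-SVP gives a barrier, counted from the separated molecules, that is 3.6 kcal/mol higher, in electronic energy in the gas phase.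

What does a surrounding continuum do? At B3LYP-D3(BJ)/def2-SVP, in electronic energy, a conductor-like polarizable continuum model of acetonitrile in place of the gas phase raises the barrier, counted from the separated molecules, by 3.0 kcal/mol, and at B3LYP-D3(BJ)/def2-SVP, in electronic energy, the SMD (solvation model based on density) continuum model of acetonitrile in place of the gas phase raises the barrier, counted from the separated molecules, by 2.3 kcal/mol. For the second solvent, at B3LYP-D3(BJ)/def2-SVP, in electronic energy, a conductor-like polarizable continuum model of toluene in place of the gas phase raises the barrier, counted from the separated molecules, by 1.6 kcal/mol, and at B3LYP-D3(BJ)/def2-SVP, in electronic energy, the SMD (solvation model based on density) continuum model of toluene in place of the gas phase raises the barrier, counted from the separated molecules, by 1.7 kcal/mol.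

Where does the step lead? The step shows a -51.8 kcal/mol reaction energy at ωB97M-V/def2-TZVP//B3LYP-D3(BJ)/def2-SVP in the gas phase, in electronic energy, between the separate, relaxed molecules of the two sides. The blind forecast of -36.0 kcal/mol for the reaction energy in electronic energy between the separate, relaxed molecules of the two sides at ωB97M-V/def2-TZVP//B3LYP-D3(BJ)/def2-SVP in the gas phase turned out 15.8 kcal/mol too high. The path has a -44.2 kcal/mol reaction energy at ωB97M-V/def2-TZVP//B3LYP-D3(BJ)/def2-SVP in the gas phase, in electronic energy, between the minima at the two ends of the path. The same path has a -39.1 kcal/mol reaction energy at B3LYP-D3(BJ)/def2-SVP in the gas phase, in electronic energy, between the minima at the two ends of the path.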